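Which groups sit on the reacting atoms of `CC(C)[N:4]=[N+:8]=[N-:9].C1COC([C:5]#[CH:3])O1>>CC(C)[n:4]1[n:8][n:9][c:5](C2OCCO2)[cH:3]1`? N4 carries the isopropyl group, N8 is the central nitrogen of the azide, and N9 is its terminal nitrogen. C5 carries a five-membered ring in which two oxygen atoms are joined to one carbon, and C3 carries a hydrogen.

The step drawn here, read from left to right, is a 1,3-dipolar cycloaddition of an azide to an alkyne.

Which bonds must form? N4-C3 forms and N9-C5 forms, and the product has a five-membered ring of N4, N8, N9, C5 and C3.

What would one expect from these groups? The forecaster reasoned that the acetal on C5 would be only mildly electron withdrawing and would not conjugate with the triple bond. It reasoned that the isopropyl group on N4 would offer no electronic activation. The forecaster expected both linear partners to bend on the way up. It expected the azide's delocalization to be lost before aromatic stabilization set in. For the overall step the forecaster reasoned that two pi bonds would be traded for two sigma bonds. It expected an aromatic triazole product and a strongly negative reaction energy.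

How high is the climb in the calculation? Unless something else is named, an energy here is an electronic energy at ωB97M-V/def2-TZVP on geometries from B3LYP-D3(BJ)/def2-SVP in the gas phase and a barrier is counted from the complex of the two partners. The saddle point carries a barrier that comes to 22.7 kcal/mol above the complex of the two partners, in electronic energy at ωB97M-V/def2-TZVP//B3LYP-D3(BJ)/def2-SVP in the gas phase. The blind forecast of 25.0 kcal/mol for the barrier in electronic energy above the complex of the two partners at ωB97M-V/def2-TZVP//B3LYP-D3(BJ)/def2-SVP in the gas phase came out 2.3 kcal/mol too high.

What happens when the kind of energy changes? Zero-point energy gives a barrier that comes to 22.5 kcal/mol above the complex of the two partners, in electronic energy with zero-point energy at ωB97M-V/def2-TZVP//B3LYP-D3(BJ)/def2-SVP in the gas phase. With enthalpy comes a barrier that comes to 21.7 kcal/mol above the complex of the two partners, in enthalpy at ωB97M-V/def2-TZVP//B3LYP-D3(BJ)/def2-SVP in the gas phase. Free energy brings a barrier that comes to 24.4 kcal/mol above the complex of the two partners, in free energy (harmonic, 1 atm) at ωB97M-V/def2-TZVP//B3LYP-D3(BJ)/def2-SVP in the gas phase. The treatment of low modes after Grimme leads to a barrier that comes to 23.7 kcal/mol above the complex of the two partners, in free energy (low modes after Grimme, 1 atm) at ωB97M-V/def2-TZVP//B3LYP-D3(BJ)/def2-SVP in the gas phase.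

The standard state of a free energy for dissolved species is the reference concentration at which every species is counted. On the molar standard state the two free energies stand at a barrier that comes to 24.4 kcal/mol above the complex of the two partners, in free energy (harmonic, 1 M) at ωB97M-V/def2-TZVP//B3LYP-D3(BJ)/def2-SVP in the gas phase and a barrier that comes to 23.7 kcal/mol above the complex of the two partners, in free energy (low modes after Grimme, 1 M) at ωB97M-V/def2-TZVP//B3LYP-D3(BJ)/def2-SVP in the gas phase.

The geometry's own functional offers the same ladder as shifts. Going from electronic energy to electronic energy with zero-point energy at B3LYP-D3(BJ)/def2-SVP in the gas phase moves the barrier, counted from the complex of the two partners, by 0.2 kcal/mol: the two values count as about the same. Going from electronic energy to free energy (harmonic, 1 atm) at B3LYP-D3(BJ)/def2-SVP in the gas phase raises the barrier, counted from the complex of the two partners, by 1.7 kcal/mol. Going from electronic energy to free energy (low modes after Grimme, 1 atm) at B3LYP-D3(BJ)/def2-SVP in the gas phase moves the barrier, counted from the complex of the two partners, by 1.0 kcal/mol: the two values count as about the same.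

What do other levels make of the same structures? One set of structures, the saddle point and the minima on both sides as optimised at B3LYP-D3(BJ)/def2-SVP, gives a barrier in electronic energy above the complex of the two partners in the gas phase of 19.7 kcal/mol at B3LYP-D3(BJ)/def2-SVP, 19.0 kcal/mol at B3LYP/6-31G(d), 22.3 kcal/mol at M06-2X/6-31G(d), 23.2 kcal/mol at ωB97X-D/6-311+G(d,p) and 22.7 kcal/mol at ωB97M-V/def2-TZVP. Pair by pair, going from B3LYP-D3(BJ)/def2-SVP to B3LYP/6-31G(d)//B3LYP-D3(BJ)/def2-SVP, in electronic energy in the gas phase, moves the barrier, counted from the complex of the two partners, by 0.7 kcal/mol: the two values count as about the same. Going from B3LYP-D3(BJ)/def2-SVP to M06-2X/6-31G(d)//B3LYP-D3(BJ)/def2-SVP, in electronic energy in the gas phase, raises the barrier, counted from the complex of the two partners, by 2.6 kcal/mol. Going from B3LYP-D3(BJ)/def2-SVP to ωB97X-D/6-311+G(d,p)//B3LYP-D3(BJ)/def2-SVP, in electronic energy in the gas phase, raises the barrier, counted from the complex of the two partners, by 3.5 kcal/mol.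

What does a continuum medium do? Two polar continua come up next: at B3LYP-D3(BJ)/def2-SVP, in electronic energy, a conductor-like polarizable continuum model of acetonitrile in place of the gas phase moves the barrier, counted from the complex of the two partners, by 0.5 kcal/mol: the two values count as about the same, and at B3LYP-D3(BJ)/def2-SVP, in electronic energy, the SMD (solvation model based on density) continuum model of acetonitrile in place of the gas phase moves the barrier, counted from the complex of the two partners, by 0.7 kcal/mol: the two values count as about the same. The remaining pair reads the same way in form: at B3LYP-D3(BJ)/def2-SVP, in electronic energy, a conductor-like polarizable continuum model of toluene in place of the gas phase moves the barrier, counted from the complex of the two partners, by 0.2 kcal/mol: the two values count as about the same, and at B3LYP-D3(BJ)/def2-SVP, in electronic energy, the SMD (solvation model based on density) continuum model of toluene in place of the gas phase moves the barrier, counted from the complex of the two partners, by 0.7 kcal/mol: the two values count as about the same.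

Where does the step lead? The path ends at a reaction energy that comes to -71.2 kcal/mol between the minima at the two ends of the path, in electronic energy at B3LYP-D3(BJ)/def2-SVP in the gas phase. The product lies at a reaction energy that comes to -73.3 kcal/mol between the minima at the two ends of the path, in electronic energy at ωB97M-V/def2-TZVP//B3LYP-D3(BJ)/def2-SVP in the gas phase. The blind forecast of -61.0 kcal/mol for the reaction energy in electronic energy between the minima at the two ends of the path at ωB97M-V/def2-TZVP//B3LYP-D3(BJ)/def2-SVP in the gas phase came out 12.3 kcal/mol too high.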